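`O=[S:8]1(=O)[CH2:1][CH:6]=[CH:4][C@H:5]1Cl>>O=[S:8]=O.Cl/[CH:5]=[CH:4]/[CH:6]=[CH2:1]`

`O=[S:8]1(=O)[CH2:1][CH:6]=[CH:4][C@H:5]1c1ccc(Br)cc1>>O=[S:8]=O.Brc1ccc(/[CH:5]=[CH:4]/[CH:6]=[CH2:1])cc1`

The pair shown is made of two reactions of a single class: from left to right as drawn, a cheletropic loss of sulfur dioxide from a 3-sulfolene to a diene each time.

The chloro member and the 4-bromophenyl member share one frame on the left-hand side: a five-membered ring of one sulfur and four carbons, with two oxygens on the sulfur and one carbon-carbon double bond in the ring. The right-hand side of each holds two molecules, sulfur dioxide and an open-chain diene. Going round the ring from the sulfur, the atoms are S8, the methylene carbon C1, the double-bonded pair C6 and C4, and then C5, which is bonded to S8. Two bonds break, the same two in both members: C1-S8 and C5-S8. On the right-hand side, S8 has its two oxygens and no bond to carbon. In the four-carbon chain, C1-C6 rises to a double bond, C4-C5 rises to a double bond, and C6-C4 drops to a single bond. One group differs between the members: a chlorine atom on C5 in the chloro member, a 4-bromophenyl group on C5 in the 4-bromophenyl member. On both sides it sits on C5, an atom whose bonds change: in the ring, on the carbon bonded to S8; in the diene, on the end carbon opposite C1.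

Structures are not part of the comparison: reactants and products are those optimised at B3LYP-D3(BJ)/def2-SVP for both levels; right-hand side less left-hand side, taken between the separate, relaxed molecules of the two sides: that is either member's reaction energy; a difference of 1.0 kcal/mol or less is too close to call; above that, the lower reaction energy is the more negative or less positive one; the reaction energies compared are electronic ones, for the gas phase.

The reaction energies at M06-2X/def2-TZVP are 10.8 kcal/mol (the chloro member) and 12.1 kcal/mol (the 4-bromophenyl member); the difference comes to 1.3 kcal/mol, and the lower value belongs to the chloro member.

At ωB97M-V/def2-TZVP, 11.8 kcal/mol is computed as the reaction energy of the chloro member, 13.6 kcal/mol as that of the 4-bromophenyl member; the two differ by 1.8 kcal/mol, with the chloro member the lower.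

The difference, the 4-bromophenyl member's reaction energy less the chloro member's, is itself a reaction energy: that of a formal exchange, the 4-bromophenyl member's reaction run forwards and the chloro member's run backwards.

Between M06-2X/def2-TZVP and ωB97M-V/def2-TZVP the shifts in reaction energy are +1.0 kcal/mol for the chloro member, +1.5 kcal/mol for the 4-bromophenyl member; with its sign, the difference is +1.3 kcal/mol before and +1.8 kcal/mol after the change, 0.5 kcal/mol apart.

From 293 reactions of this class 397 pairs were formed and counted: signs aside, the median is 0.9 kcal/mol for a reaction energy's shift and 0.2 kcal/mol for a difference's change, and 0.5 kcal/mol bounds the change in eight pairs out of ten; of 300 pairs with a lower member at M06-2X/def2-TZVP, that member is still the lower at ωB97M-V/def2-TZVP in 285, the other one in none, and the call is too close in 15; that count includes this pair.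

Looking ahead to the next pair of this class, take the difference at ωB97M-V/def2-TZVP to be its value at M06-2X/def2-TZVP: within 0.5 kcal/mol of that value eight times out of ten; of the 300 ranked pairs the ranking survives in 285; for a single reaction energy the median shift is 0.9 kcal/mol, two times the difference's 0.2 kcal/mol or more; what is measured is the change of level, not the error of either level.

Carried over unchanged, this pair's difference would be off by 0.5 kcal/mol, within the 0.5 kcal/mol allowed; at M06-2X/def2-TZVP as at ωB97M-V/def2-TZVP, the lower reaction energy belongs to the chloro member.

How often such an estimate holds was counted on some computed cases of the class; for further cases it may hold less often.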